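How high is the barrier in this step? The drawing gives it: `[Ni:1]([Br:5])(<-[P:4](C(C)(C)C)(c1c(-c2ccccc2)cccc1)C(C)(C)C)[CH2:2][CH2:3]c1c(F)cc2[nH]c(=O)n(c2c1)Cc1cc(F)cc(F)c1>>[NiH:1]<-1(<-[P:4](C(C)(C)C)(c2ccccc2-c2ccccc2)C(C)(C)C)([Br:5])<-[CH2:2]=[CH:3]1c1cc2c([nH]c(n2Cc2cc(F)cc(F)c2)=O)cc1F`. The step is the loss of a beta hydrogen from a nickel alkyl to the metal. As drawn, Ni1-H3 forms while C3-H3 breaks; C3 joins Ni1 as part of the bound alkene. At the start Ni1 carries a biphenylyl di-tert-butylphosphine and bromide. C2 is a methylene group bonded to Ni1, and C3, bonded to C2, carries H3 and an aryl ring. That ring belongs to a fluorinated benzimidazolone, with its fluorine on the carbon beside the one bonded to C3, and one ring nitrogen bears a difluorobenzyl group. In the final form, Ni1 carries the former H3, Br5, P4 and the alkene of C2 and C3. The source of both geometries and energies is OrbMol v2, a neural network potential. The drawing omits it, but at the start H3 and C3 are already held by Ni1, an agostic contact. The complex was taken as a singlet throughout.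

The forecaster had the drawing, the kind of step, the method and a note on the starting form, and no number. The forecaster read the agostic contact as a head start: the hydrogen already sat near the nickel and its bond to C3 was already weakened, so little motion seemed necessary and the climb looked short. Growing metal-hydride bonding, it reasoned, would offset the agostic stabilisation lost along the way. The forecaster judged that the phosphine, with its tert-butyl groups and biaryl arm, kept the metal unsaturated while crowding the developing alkene. The bromide seemed a suitable partner for the incoming hydride at the site opposite, and its lone pairs promised to ease the electron deficiency at nickel. It reasoned that the aryl group made C3 benzylic, which weakened the breaking bond and promised a conjugated alkene, and that the ortho fluorine made that alkene a better acceptor of back-donation from nickel. Even so, trading a strong carbon-hydrogen interaction and a metal-alkyl bond for a hydride and a side-on alkene seemed likely to cost a little energy, and the forecaster placed the end somewhat uphill, behind a fairly late saddle point.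

Turning to the calculation, C3-H3 is 1.20 Å in the starting form. In the starting form Ni1-C3 measures 2.15 Å. Ni1-H3 moves from 1.66 Å through 1.44 Å at the top of the barrier to 1.43 Å. On Ni1-H3 at the saddle the forecaster gave 1.48 Å, which is 0.04 Å too long. No length is given for C3-H3 at the transition state, where the method is less certain. C2-C3 moves from 1.48 Å through 1.39 Å at the top of the barrier to 1.36 Å. Ni1-C2 is 1.88 Å in the starting form and 2.02 Å at the top of the barrier. Ni1-P4 goes from 2.32 Å in the starting form to 2.23 Å at the top of the barrier and to 2.17 Å in the final form. At the top of the barrier Ni1-Br5 measures 2.38 Å; it is 2.32 Å in the starting form and 2.40 Å in the final form. On Ni1, C2 lies opposite P4 at the start and the former H3 opposite Br5 at the end; rearranged forms were not examined.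

OrbMol v2 was fitted to ωB97M-V/def2-TZVPD, and a small network trained at this level on like steps corrected the electronic energies. Electronic energies hold no zero-point energy, while a hydrogen moves in this step. The measure is gas-phase electronic energy, from the starting form, unless noted. The calculation shows a barrier that comes to 3.8 kcal/mol in electronic energy. The path was traced from a single starting conformer. The step ends 1.3 kcal/mol above its start in electronic energy. The step also has an activation barrier of 3.9 kcal/mol in free energy (298 K, one atmosphere, low modes after Grimme). The thermal terms were taken from the potential without the correction. In free energy at 298 K the end lies at 1.6 kcal/mol against the start. In one direction, forward or back, the barrier lies near the error of the method. On the barrier in electronic energy the forecaster named 5.0 kcal/mol, which is 1.2 kcal/mol too high. The guess for end minus start in electronic energy, 3.0 kcal/mol, proved 1.7 kcal/mol too high.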